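Start with the frontier orbitals of the two molecules in front of you: partner A is `[CH:2]#[N+:3][N-:8]c1ccccc1`, which bears C2, N3 and N8, and partner B is `[N:1]#[C:5]c1ncco1`, which bears N1 and C5. For partner A the calculation places the HOMO of partner A at -5.9 eV at B3LYP-D3(BJ)/def2-SVP and the LUMO of partner A at -1.5 eV at B3LYP-D3(BJ)/def2-SVP. Partner B has the HOMO of partner B at -7.7 eV at B3LYP-D3(BJ)/def2-SVP and the LUMO of partner B at -2.0 eV at B3LYP-D3(BJ)/def2-SVP. Which pairing of an occupied with an empty orbital lies closer? The gap from the HOMO of partner B to the LUMO of partner A at B3LYP-D3(BJ)/def2-SVP, 6.2 eV, is larger than the gap from the HOMO of partner A to the LUMO of partner B at B3LYP-D3(BJ)/def2-SVP, 3.9 eV.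

Now the whole step as drawn: `c1ccc([N-:8][N+:3]#[CH:2])cc1.c1coc([C:5]#[N:1])n1>>c1ccc(-[n:8]2[n:3][cH:2][n:1][c:5]2-c2ncco2)cc1`.

The step drawn here, read from left to right, is a 1,3-dipolar cycloaddition of a nitrile imine to a nitrile.

Read the drawing with me. In partner A a chain runs through C2, N3 and N8, with a formal plus charge on N3 and a formal minus charge on N8, and N8 carries a phenyl ring. Partner B has a cyano group, with C5 as its carbon and N1 as its nitrogen. That group stands on a five-membered ring holding one oxygen and one nitrogen. Two bonds form, C2-N1 and N8-C5, and a ring closes through C2, N3, N8, C5 and N1. What do you want to know? Do the two new bonds arise in one stage? Which one starts to change sooner? Where does the saddle point lie between the two ends?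

The path runs in one stage, and along the path C2-N1 changes before N8-C5. The optimised saddle point has C2-N1 at 2.06 Å and N8-C5 at 2.40 Å at the transition state. Compare the finished ring, with C2-N1 measuring 1.35 Å at the product end of the path and N8-C5 measuring 1.37 Å.

How far have the bonds changed? One definition is needed here: by bond order is meant the Wiberg bond order in the IAO basis, by charge the IAO charge, at B3LYP-D3(BJ)/def2-SVP. The bond order of N8-C5 at the transition state, 0.16, is smaller than that of C2-N1, 0.32. In terms of progress, C2-N1 stands at 23% of its change in bond order at the transition state, and N8-C5 stands at 13% of its change in bond order. C2-N3 and N1-C5 are both drawn triple in the partners, and the saddle point has C2-N3 with a bond order of 2.10 and N1-C5 with a bond order of 2.60. The transition state is early.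

Which partner gives electrons on the way there? Partner A has given up 0.04 e of charge at the transition state, and partner B has taken up 0.04 e of charge at the transition state.

How high is the climb? Energies are given in free energy (low modes after Grimme, 1 atm) at ωB97M-V/def2-TZVP//B3LYP-D3(BJ)/def2-SVP in the gas phase, unless something else is named, and a barrier is counted from the complex of the two partners. The calculation arrives at a 15.8 kcal/mol barrier in free energy (low modes after Grimme, 1 atm) above the complex of the two partners at ωB97M-V/def2-TZVP//B3LYP-D3(BJ)/def2-SVP in the gas phase.

And where does the step end? It ends with a -71.6 kcal/mol reaction energy in free energy (low modes after Grimme, 1 atm) between the minima at the two ends of the path at ωB97M-V/def2-TZVP//B3LYP-D3(BJ)/def2-SVP in the gas phase.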